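Let us start with what the forecaster has in front of it: the two structures, the bonds that change, the level, the medium and the question asked. What it cannot see is any number of the calculation. We put the reaction on the board: `Cl[C:6]#[N+:5][N-:8]c1ccccc1.c1ccc([C:4]#[CH:1])nc1>>Cl[c:6]1[n:5][n:8](-c2ccccc2)[cH:1][c:4]1-c1ccccn1`. As drawn, from left to right, this step is a 1,3-dipolar cycloaddition of a nitrile imine to an alkyne. Partner A is `Cl[C:6]#[N+:5][N-:8]c1ccccc1`, which bears N5, C6 and N8, and partner B is `[CH:1]#[C:4]c1ccccn1`, which bears C1 and C4.

Now we read the drawing slowly. C6 carries the chlorine, N5 stands between C6 and N8, and N8 carries the phenyl ring. C4 carries the pyridine ring, and C1 is the alkyne carbon that bears the hydrogen. Two bonds form, C6-C4 and N8-C1. Those two bonds close a five-membered ring of C6, N5, N8, C1 and C4.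

The forecaster reasoned that the chlorine on C6 would pull electron density out of the dipole and lower its empty orbital. It reasoned that the pyridine ring on C4 would also withdraw electrons. It concluded that neither partner would be strongly nucleophilic toward the other. The pairing should therefore be imperfectly matched. The forecaster argued that the dipole would still be very reactive and that the aryl group on N8 would stabilise the bent geometry needed in the transition state. The forecaster judged a barrier height from that mismatch and that reactivity.

For the lengths, the attachment of C6 to C4 would bring the chlorine and the pyridine ring close to each other. The forecaster thought that this would lengthen the C6-C4 contact and push bonding onto the N8-C1 side. The terminal hydrogen should offer no hindrance there. It expected two contacts of similar length, with the carbon-carbon contact slightly the longer. The forecaster reasoned that the step would be strongly downhill, with nothing broken beyond one pi bond in each partner. It concluded that the transition state would come early.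

We turn now to the calculation, and to the geometry of the saddle point first. The path runs in one stage. The optimised structure has a single imaginary frequency of 262i cm-1. At the transition state the reacting atoms form a ring of five atoms. We measure the carbon-carbon contact and find C6-C4 measuring 2.39 Å at the transition state. The forecast of 2.35 Å for C6-C4 came out 0.04 Å too short, which counts as a hit. Across the ring, the computed structure has N8-C1 measuring 2.45 Å. The forecast of 2.28 Å for N8-C1 came out 0.17 Å too short. The guess that the carbon-carbon contact would be the longer does not hold: C6-C4 is slightly shorter than N8-C1. For comparison we write beside them C6-C4 measuring 1.43 Å at the product end of the path and N8-C1 measuring 1.36 Å. In the motion across the saddle point, of the stretching of the two forming bonds in the imaginary mode, C6-C4 makes up 62%.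

How far have the bonds come? By bond order is meant the Wiberg bond order in the IAO basis, by charge the IAO charge, at B3LYP-D3(BJ)/def2-SVP. The saddle point shows a C6-C4 bond order of 0.18 at the transition state and an N8-C1 bond order of 0.16. Inside the partners we read an N5-N8 bond order of 1.41, a C6-N5 bond order of 2.03 and a C4-C1 bond order of 2.62. On average the two forming bonds stand at 14% of their change in bond order. C6-C4 and N8-C1 are about equally far along at the transition state, with a synchronicity of 0.95 at the transition state. As for the position along the path, the blind forecast that the transition state would be early holds: the transition state is early.

Next we look at the electrons passing between the two molecules. The gap from the HOMO of partner A to the LUMO of partner B at B3LYP-D3(BJ)/def2-SVP, 4.7 eV, and the gap from the HOMO of partner B to the LUMO of partner A at B3LYP-D3(BJ)/def2-SVP, 4.5 eV, are about the same. Partner A has given up 0.03 e of charge at the transition state, and partner B has taken up 0.03 e of charge at the transition state.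

The energy stays for the end of the board. Unless something else is named, an energy here is an electronic energy at ωB97M-V/def2-TZVP on geometries from B3LYP-D3(BJ)/def2-SVP in the gas phase, and a barrier is counted from the complex of the two partners. Over the whole path the calculation gives a reaction energy in electronic energy between the minima at the two ends of the path at ωB97M-V/def2-TZVP//B3LYP-D3(BJ)/def2-SVP in the gas phase that comes to -110.9 kcal/mol. The climb to the saddle point comes out as a barrier of 10.4 kcal/mol in electronic energy above the complex of the two partners at ωB97M-V/def2-TZVP//B3LYP-D3(BJ)/def2-SVP in the gas phase. The blind forecast of 14.0 kcal/mol for the barrier in electronic energy above the complex of the two partners at ωB97M-V/def2-TZVP//B3LYP-D3(BJ)/def2-SVP in the gas phase came out 3.6 kcal/mol too high.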